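Start with what sits on the reacting atoms, as drawn: `N#CCC[N+:3]([B-:1](F)(F)[CH2:9][CH:7]=[CH2:4])=[CH2:5]>>N#CCC[N:3]([B:1](F)F)[CH2:5][CH2:4][CH:7]=[CH2:9]`. As drawn, from left to right, this step is a transfer of the allyl group from boron to the imine carbon within the adduct of an allylborane with an imine, over a ring of six, giving an aminoborane. N3 carries the cyanoethyl group and a formal plus charge, and it is bonded to B1, which holds a formal minus charge, two fluorines and the allyl chain. That chain runs from C9, the methylene on boron, through C7 to the methylene end C4, with C4-C7 drawn double. C5 is a bare methylene, drawn double to N3 and bearing hydrogens alone. In the step, C4-C5 forms and C9-B1 breaks. C4-C7 drops to a single bond, N3-C5 drops to a single bond, and C7-C9 rises to a double bond. At the saddle point the reacting atoms form a ring of six, in the chair shape. New in the product is the carbon chain through C4-C5: C5 now bears N3 and C4, and C9 is a methylene end on the double bond. B1 is neutral and bears two fluorines and N3; N3 is neutral too. Barriers from the reactant at its lowest located minimum, in electronic energy, in the gas phase, on geometries optimised at B3LYP-D3(BJ)/def2-SVP. At M06-2X/def2-TZVP this step's barrier is 7.3 kcal/mol, at ωB97M-V/def2-TZVP 8.0 kcal/mol: a move by +0.7 kcal/mol. The moves of 192 steps computed alike in its class have the median +0.9 kcal/mol; the middle eight tenths reach from +0.5 kcal/mol to +1.2 kcal/mol: this step lies inside that span. Take the barrier at M06-2X/def2-TZVP of a next step computed alike and add the median of its class; the barrier at ωB97M-V/def2-TZVP should lie within 0.4 kcal/mol of that: the sum lay that near in eight of ten or more of the steps counted. Left as they are, this step's two barriers are 0.7 kcal/mol apart; with the median added the sum reads 8.2 kcal/mol and misses by 0.2 kcal/mol: within the allowance. This step belongs to the 192 steps counted.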